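We start with the bonds that `C[C:4]([CH:5]=[CH2:1])=[CH2:2].C[C:6](c1ccccc1)=[S:8]>>C[C:4]1=[CH:5][CH2:1][C@@:6](C)(c2ccccc2)[S:8][CH2:2]1` asks of us: C1-C6 and C2-S8 form. Across the arrow, C1-C5, C4-C2 and C6-S8 each drop to a single bond, and C5-C4 rises to a double bond.

Let us look at the partners on the board. The chain of the diene `[CH2:1]=[CH:5][C:4](=[CH2:2])C` runs C2, C4, C5, C1, and a methyl group stands on the inner carbon C4. The partner `C[C:6](=[S:8])c1ccccc1` brings C6, which carries a methyl group and a phenyl ring and is doubly bonded to S8. The two ends of the diene are unlike: C2 is bonded to C4, the carbon with the methyl group, and C1 is bonded to C5.

A second pairing is open. In `C[C:4]([CH:5]=[CH2:1])=[CH2:2].C[C:6](c1ccccc1)=[S:8]>>C[C:4]1=[CH:5][CH2:1][S:8][C@@:6](C)(c2ccccc2)[CH2:2]1` the starting structures are the same, and the new bonds are C2-C6 and C1-S8. Both drawings end in a six-membered ring with one sulfur atom and a double bond between C4 and C5. In the ring of the opening drawing, S8 is bonded to C2, and those paths carry the name sulfur near inner substituent. In the other ring, S8 is bonded to C1, and those paths carry the name sulfur opposite inner substituent.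

Each pairing then comes in two forms, endo and exo, named with the phenyl group as the reference. Four paths leave the same two molecules: endo sulfur near inner substituent, endo sulfur opposite inner substituent, exo sulfur near inner substituent and exo sulfur opposite inner substituent. In each of them, the reacting atoms form a ring of six atoms at the transition state.

One convention goes in the corner of the board: bond orders are Wiberg bond orders in the IAO basis, at B3LYP-D3(BJ)/def2-SVP. Now we can put our questions. How long are the two new bonds at each transition state, and how far have they come? What barrier does each path have? What separates the two pairings, and what separates the two forms of one pairing?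

We begin with the endo form of the sulfur-near pairing. The saddle point shows C1-C6 at 2.34 Å and C2-S8 at 2.39 Å at the transition state of the endo sulfur near inner substituent path. On the bond-order scale, C1-C6 has covered 32% of the way to its product bond order, and C2-S8 has covered 42% of the way to its product bond order.

Keeping the endo name, we cross to the sulfur-opposite pairing, with C2-C6 as its new carbon-carbon bond. The saddle point has C2-C6 at 2.31 Å and C1-S8 at 2.47 Å at the transition state of the endo sulfur opposite inner substituent path. For these two bonds, C2-C6 has covered 33% of the way to its product bond order, and C1-S8 has covered 37% of the way to its product bond order.

Next comes the exo form of the sulfur-near pairing. Here we find C1-C6 at 2.37 Å and C2-S8 at 2.37 Å at the transition state of the exo sulfur near inner substituent path. C1-C6 has covered 31% of the way to its product bond order, and C2-S8 has covered 43% of the way to its product bond order.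

The exo form of the sulfur-opposite pairing remains. The optimised structure has C2-C6 at 2.29 Å and C1-S8 at 2.43 Å at the transition state of the exo sulfur opposite inner substituent path. C2-C6 has covered 35% of the way to its product bond order, and C1-S8 has covered 40% of the way to its product bond order.

Now the heights. Here the level is ωB97M-V/def2-TZVP//B3LYP-D3(BJ)/def2-SVP in the gas phase, energies are told in electronic energy and a barrier is measured from the separated molecules, save where something else is named. We put the four barriers in one column on the board, in rising order of the barrier in electronic energy above the separated molecules at ωB97M-V/def2-TZVP//B3LYP-D3(BJ)/def2-SVP in the gas phase: the endo sulfur opposite inner substituent path, 12.2 kcal/mol; the endo sulfur near inner substituent path, 13.4 kcal/mol, and the exo sulfur opposite inner substituent path, 13.7 kcal/mol, and the exo sulfur near inner substituent path, 14.0 kcal/mol, about the same.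

Within the endo name, we set the two pairings side by side. The endo sulfur opposite inner substituent path is favoured over the endo sulfur near inner substituent path, of the paths computed, and the barrier in electronic energy above the separated molecules at ωB97M-V/def2-TZVP//B3LYP-D3(BJ)/def2-SVP in the gas phase of the endo sulfur opposite inner substituent path lies 1.2 kcal/mol below that of the endo sulfur near inner substituent path. Staying with the sulfur-opposite pairing, we set its two forms side by side: the barrier in electronic energy above the separated molecules at ωB97M-V/def2-TZVP//B3LYP-D3(BJ)/def2-SVP in the gas phase of the exo sulfur opposite inner substituent path lies 1.5 kcal/mol above that of the endo sulfur opposite inner substituent path. One comparison crosses both pairing and name: the barrier in electronic energy above the separated molecules at ωB97M-V/def2-TZVP//B3LYP-D3(BJ)/def2-SVP in the gas phase of the endo sulfur opposite inner substituent path lies 1.8 kcal/mol below that of the exo sulfur near inner substituent path.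

What of the far side of each path? In rising order of the reaction energy in electronic energy between the separate, relaxed molecules of the two sides at ωB97M-V/def2-TZVP//B3LYP-D3(BJ)/def2-SVP in the gas phase: the endo sulfur opposite inner substituent path, -39.1 kcal/mol, and the exo sulfur opposite inner substituent path, -39.1 kcal/mol, and the endo sulfur near inner substituent path, -38.9 kcal/mol, and the exo sulfur near inner substituent path, -38.8 kcal/mol, about the same.

We return once more to the saddle points. Where do they stand on their paths? The transition state is early in all four paths. And in the endo form of the sulfur-opposite pairing, how do the two new bonds stand to each other? At the transition state of the endo sulfur opposite inner substituent path, C1-S8 and C2-C6 are about equally far along.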